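For the step `C1CC1[S-:9].COC[S:1][S:4]C>>COC[S:1][S:9]C1CC1.C[S-:4]`, which bonds change, what does the transition state look like, and how high is the barrier?

The new bond is S9-S1, and the bond lost is S1-S4. The step drawn here, read from left to right, is a thiol-disulfide exchange, in which a thiolate attacks one sulfur of a disulfide and the other sulfur leaves as a thiolate. This calculation treats one thiolate anion and one disulfide in a continuum model of the solvent, with no explicit solvent molecule and with no thiol or added base.

Partner A is `[S-:9]C1CC1`, which bears S9, and partner B is `COC[S:1][S:4]C`, which bears S1 and S4. S9 is bonded to a carbon of a cyclopropane ring and carries the formal negative charge. S1 and S4 are bonded to each other; S1 bears a methoxymethyl group and S4 bears a methyl group. On the right side of the arrow, S1 keeps its methoxymethyl group and is bonded to S9, while S4 carries the formal negative charge with its methyl group. The carbon framework of each partner stays as drawn, and only the two sulfur bonds named above change.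

Which partner gives electrons, and which takes them up? In the frontier orbitals, the gap from the HOMO of partner A to the LUMO of partner B at B3LYP-D3(BJ)/ma-def2-SVP (with p functions on hydrogen), 3.9 eV, is smaller than the gap from the HOMO of partner B to the LUMO of partner A at B3LYP-D3(BJ)/ma-def2-SVP (with p functions on hydrogen), 7.2 eV. By bond order is meant the Wiberg bond order in the IAO basis, by charge the IAO charge, at B3LYP-D3(BJ)/ma-def2-SVP (with p functions on hydrogen). Between the partners, partner A has given up 0.57 e of charge at the transition state, and partner B has taken up 0.57 e of charge at the transition state.

How long are the two sulfur bonds at the saddle point? The optimised structure has S9-S1 at 2.43 Å and S1-S4 at 2.56 Å at the transition state. The two ends of the path give the reference, with an S1-S4 distance of 2.10 Å at the reactant end of the path and an S9-S1 distance of 2.09 Å at the product end of the path. The saddle point carries a single imaginary frequency of 140i cm-1.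

How far has each bond come in bond order? The calculation finds a bond order of 0.55 for S9-S1 at the transition state and a bond order of 0.44 for S1-S4. S9-S1 has made 54% of its change in bond order, and S1-S4 has made 56% of its change in bond order. The same structure has a synchronicity of 0.98 at the transition state. Where between reactant and product does this structure lie? This is a central transition state.

How high is the climb to reach it? The level is ωB97M-V/def2-TZVP//B3LYP-D3(BJ)/ma-def2-SVP (with p functions on hydrogen) in a conductor-like polarizable continuum model of water, the energies are given in free energy (low modes after Grimme, 1 M) and a barrier is counted from the separated molecules, unless something else is named; the geometries were optimised in that medium too. The climb comes out as a 20.4 kcal/mol barrier at ωB97M-V/def2-TZVP//B3LYP-D3(BJ)/ma-def2-SVP (with p functions on hydrogen) in a conductor-like polarizable continuum model of water, in free energy (low modes after Grimme, 1 M), above the separated molecules. Where does the step end, counted between the two sides of the arrow? The step ends with a 2.1 kcal/mol reaction energy at ωB97M-V/def2-TZVP//B3LYP-D3(BJ)/ma-def2-SVP (with p functions on hydrogen) in a conductor-like polarizable continuum model of water, in free energy (low modes after Grimme, 1 M), between the separate, relaxed molecules of the two sides.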